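`C[N:9]=[N+:3]=[N-:5].NC(=O)[CH:1]=[CH2:8]>>C[N:9]1[N:3]=[N:5][C@H:1](C(N)=O)[CH2:8]1`

`COC[N:9]=[N+:3]=[N-:5].NC(=O)[CH:1]=[CH2:8]>>COC[N:9]1[N:3]=[N:5][C@H:1](C(N)=O)[CH2:8]1`

The two reactions drawn here belong to one class: read from left to right, each is a 1,3-dipolar cycloaddition of an azide to an alkene.

The single change between the two structures is the group on N9: the methyl member carries a methyl group there, and the methoxymethyl member carries a methoxymethyl group, in which a methylene bound to N9 is joined through an ether oxygen to a terminal methyl. Each member pairs its organic azide with the same alkene. The azide is a chain of three nitrogens, N9, N3 and N5, drawn with a formal positive charge on N3 and a formal negative charge on N5. The alkene has its double bond between C1 and C8; C8 is a terminal methylene, and C1 bears a primary amide group. In both members two new bonds form: N9-C8 at one end of the azide and N5-C1 at the other. C8-C1 drops to a single bond, and N9-N3 drops to a single bond. No atom leaves either molecule. The varied group sits directly on N9, a reacting atom that gains a bond, and its own atoms stay outside the new ring. Each product is a neutral five-membered ring of N9, N3, N5, C1 and C8, with a double bond between N3 and N5, the amide group on C1 and the varied group on N9.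

Electronic energy and the level B3LYP-D3(BJ)/def2-SVP hold for every barrier here; gaps of 1.0 kcal/mol or less are left uncalled; both members' barriers are counted from the separated molecules; no structure is optimised anew in the solvent model: the geometries are the gas-phase ones.

The methyl member comes to a barrier of 9.0 kcal/mol in the gas phase, the methoxymethyl member to one of 6.8 kcal/mol; the gap is 2.2 kcal/mol, and the lower barrier is the methoxymethyl member's.

The methyl member's barrier stands at 10.4 kcal/mol and the methoxymethyl member's at 8.5 kcal/mol in a conductor-like polarizable continuum model of toluene: the two lie 1.9 kcal/mol apart, and the methoxymethyl member has the lower barrier.

The methyl member's barrier moves by +1.4 kcal/mol from the gas phase to the conductor-like model of toluene, the methoxymethyl member's by +1.7 kcal/mol; the methoxymethyl member's barrier less the methyl member's makes a gap of -2.2 kcal/mol before the change and of -1.9 kcal/mol after, a move of 0.3 kcal/mol.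

With 490 pairs of 505 reactions of this class counted, by size, the median move is 0.8 kcal/mol for a barrier and 0.3 kcal/mol for a gap, and eight gaps of ten move by 0.6 kcal/mol or less; of the 278 pairs whose gap is called in the gas phase, the order is kept in the conductor-like model of toluene by 253, turned round by none and too close to call for 25; this pair is among those counted.

Turning to a further pair of the class, the estimate of the gap in the conductor-like model of toluene is the gap in the gas phase, to within 0.6 kcal/mol in eight cases of ten; the barriers themselves move at least twice as far: 0.8 kcal/mol in the median against 0.3 kcal/mol; none of these numbers says how accurate the continuum model is.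

The gap of this pair moves by 0.3 kcal/mol, which lies within the 0.6 kcal/mol of eight in ten; the order of the two holds, with the methoxymethyl member the lower in the gas phase as in the conductor-like model of toluene.

How often such an estimate holds was counted on some computed cases of the class; for further cases it may hold less often.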